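Look at the left side of `CC[C:5]#[N+:8][N-:2]/[C:1](C)=[N:3]/C(C)C>>CC[c:5]1[n:8][n:2][c:1](C)[n:3]1C(C)C`. An ethyl group sits on C5, the carbon of the C5-N8 triple bond. A methyl group sits on C1, and an isopropyl group sits on N3, the imine nitrogen. N8 carries the formal positive charge and N2 the formal negative one. The atoms C5, N8, N2, C1 and N3 make up an open chain, and C5-N3 forms between its two ends. The product carries a ring of five atoms. In the drawn product, N2-C1 rises to a double bond, C1-N3 drops to a single bond and C5-N8 drops to a double bond.

As drawn, from left to right, this step is a ring closure of an N-imidoyl nitrile imine to a 4H-1,2,4-triazole.

As a bench chemist, I want one number for the climb to the saddle point. How high is it? And what happens to that number when the kind of energy changes or the count starts somewhere else?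

For the numbers that follow, energies are given in electronic energy at ωB97M-V/def2-TZVP//B3LYP-D3(BJ)/def2-SVP in the gas phase and a barrier is counted from the reactant at its lowest located minimum, unless something else is named. The bare climb comes out as a 2.7 kcal/mol barrier above the reactant at its lowest located minimum, in electronic energy at ωB97M-V/def2-TZVP//B3LYP-D3(BJ)/def2-SVP in the gas phase.

Zero-point energy comes next, and with it the step shows a 2.3 kcal/mol barrier above the reactant at its lowest located minimum, in electronic energy with zero-point energy at ωB97M-V/def2-TZVP//B3LYP-D3(BJ)/def2-SVP in the gas phase. Going from electronic energy to electronic energy with zero-point energy at B3LYP-D3(BJ)/def2-SVP in the gas phase moves the barrier, counted from the reactant at its lowest located minimum, by 0.4 kcal/mol: the two values count as about the same.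

The enthalpy of activation is the heat content of the saddle point minus that of the starting material, with vibrations and thermal motion counted in. Here the calculation arrives at a 1.8 kcal/mol barrier above the reactant at its lowest located minimum, in enthalpy at ωB97M-V/def2-TZVP//B3LYP-D3(BJ)/def2-SVP in the gas phase. Going from electronic energy to enthalpy at B3LYP-D3(BJ)/def2-SVP in the gas phase moves the barrier, counted from the reactant at its lowest located minimum, by 0.9 kcal/mol: the two values count as about the same.

Free energy is the next kind, and for this step it stands as a 3.8 kcal/mol barrier above the reactant at its lowest located minimum, in free energy (harmonic, 1 atm) at ωB97M-V/def2-TZVP//B3LYP-D3(BJ)/def2-SVP in the gas phase. Going from electronic energy to free energy (harmonic, 1 atm) at B3LYP-D3(BJ)/def2-SVP in the gas phase raises the barrier, counted from the reactant at its lowest located minimum, by 1.1 kcal/mol.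

What does the treatment of the low modes do? With that treatment the step has a 3.1 kcal/mol barrier above the reactant at its lowest located minimum, in free energy (low modes after Grimme, 1 atm) at ωB97M-V/def2-TZVP//B3LYP-D3(BJ)/def2-SVP in the gas phase. Going from electronic energy to free energy (low modes after Grimme, 1 atm) at B3LYP-D3(BJ)/def2-SVP in the gas phase moves the barrier, counted from the reactant at its lowest located minimum, by 0.4 kcal/mol: the two values count as about the same.

Then comes the standard state. The harmonic treatment there gives a 3.8 kcal/mol barrier above the reactant at its lowest located minimum, in free energy (harmonic, 1 M) at ωB97M-V/def2-TZVP//B3LYP-D3(BJ)/def2-SVP in the gas phase. Beside it stands a 3.1 kcal/mol barrier above the reactant at its lowest located minimum, in free energy (low modes after Grimme, 1 M) at ωB97M-V/def2-TZVP//B3LYP-D3(BJ)/def2-SVP in the gas phase.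

From where is the climb counted? All the values so far start at the reactant at its lowest located minimum. The minimum at the reactant end of the path is a starting point of its own, and from there the step has a 2.7 kcal/mol barrier above the minimum at the reactant end of the path, in electronic energy at ωB97M-V/def2-TZVP//B3LYP-D3(BJ)/def2-SVP in the gas phase.

Where does the step lead? The step has a reaction energy that comes to -61.9 kcal/mol between the minima at the two ends of the path, in electronic energy at ωB97M-V/def2-TZVP//B3LYP-D3(BJ)/def2-SVP in the gas phase. A second figure is a reaction energy that comes to -55.0 kcal/mol between the minima at the two ends of the path, in electronic energy at B3LYP-D3(BJ)/def2-SVP in the gas phase.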